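Which way round does `C/[N:3]=[N+:1](\C)[N-:2]c1ccccc1` take up `Cl[C:7]#[CH:9]`? To ask that properly, the structures have to be read. The first is an open chain of three nitrogens. N3 carries a methyl group and is doubly bonded to N1; N1 carries the second methyl group and the formal positive charge; N2 carries the phenyl group and the formal negative charge. The second is an alkyne with two different ends: C7 bears the chlorine and C9 bears the hydrogen. The two outer nitrogens, N3 and N2, are the atoms that bond to the alkyne, and chain and alkyne close to a ring of five atoms. Two different carbons and two different outer nitrogens can be paired in two ways.

Path 1 is `C/[N:3]=[N+:1](\C)[N-:2]c1ccccc1.Cl[C:7]#[CH:9]>>C[N:3]1[N:1](C)[N:2](c2ccccc2)[C:7](Cl)=[CH:9]1`. Here N3-C9 forms and N2-C7 forms, and the chlorine ends up on the ring carbon next to the nitrogen with the phenyl group. Path 2 is `C/[N:3]=[N+:1](\C)[N-:2]c1ccccc1.Cl[C:7]#[CH:9]>>C[N:3]1[N:1](C)[N:2](c2ccccc2)[CH:9]=[C:7]1Cl`. Here N3-C7 forms and N2-C9 forms, and the chlorine ends up on the ring carbon next to N3 with its methyl group. On both paths N3-N1 drops to a single bond, and the triple bond between C7 and C9 becomes the double bond of the ring. Each path makes two new bonds. What differs is the pairing.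

Three things have to be known. How far have the new bonds come at each transition state? How high is each barrier above the common start? And what may be said about the gap between the two?

Any talk of progress needs a yardstick: the charges are IAO charges and the bond orders are of Wiberg's kind, in the IAO basis, at B3LYP-D3(BJ)/def2-SVP. At the transition state of path 1 the reacting atoms form a ring of five atoms. What has happened to the two new bonds there? N3-C9 has made 34% of its change in bond order at the transition state of path 1, and N2-C7 has made 24% of its change in bond order. Path 2 also has a ring of five reacting atoms at its transition state. Where do its two new bonds stand? N3-C7 has made 33% of its change in bond order at the transition state of path 2, and N2-C9 has made 28% of its change in bond order.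

The heights come next, and they need a convention: what follows is electronic energy at ωB97M-V/def2-TZVP on geometries from B3LYP-D3(BJ)/def2-SVP in the gas phase wherever nothing else is named, with each barrier counted from the separated molecules. Set side by side, the barrier in electronic energy above the separated molecules at ωB97M-V/def2-TZVP//B3LYP-D3(BJ)/def2-SVP in the gas phase on path 1, 15.7 kcal/mol, and that on path 2, 15.2 kcal/mol, are about the same. How wide is the gap? The barrier in electronic energy above the separated molecules at ωB97M-V/def2-TZVP//B3LYP-D3(BJ)/def2-SVP in the gas phase of path 2 and that of path 1 lie 0.5 kcal/mol apart, which counts as about the same. Does that pick out one of the two pairings? Path 2 and path 1 lie too close to name a winner.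

A sceptic still has questions about the transition states themselves. Where do they stand on the way from the starting molecules to the ring? The transition state is early in both paths. How even are the two new bonds on path 2? N3-C7 and N2-C9 are about equally far along at the transition state of path 2. What of the two outer nitrogens? The two paths are about the same in the charge on N3 and the charge on N2, all at the transition state. The two carbons meet different partners on the two paths, and their charges are the next thing to ask about. Path 1 has a charge of -0.21 e on C9 at the transition state of path 1 and a charge of -0.14 e on C7. Path 2 shows a charge of -0.24 e on C9 at the transition state of path 2 and a charge of -0.10 e on C7.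

What separates each finished ring from the starting molecules? The reaction energy in electronic energy between the separate, relaxed molecules of the two sides at ωB97M-V/def2-TZVP//B3LYP-D3(BJ)/def2-SVP in the gas phase on path 2, -63.2 kcal/mol, is lower than that on path 1, -61.5 kcal/mol. One check remains on the barriers themselves: how do they stand where the geometries were optimised? The barrier in electronic energy above the separated molecules at B3LYP-D3(BJ)/def2-SVP in the gas phase on path 1, 11.7 kcal/mol, and that on path 2, 11.4 kcal/mol, are about the same.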